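`C/[CH:7]=[CH:4]/[CH2:6][Si:9](F)(F)F>>C[C@H:7]([CH:4]=[CH2:6])[Si:9](F)(F)F`

`COc1ccc(/[CH:7]=[CH:4]/[CH2:6][Si:9](F)(F)F)cc1>>COc1ccc([C@@H:7]([CH:4]=[CH2:6])[Si:9](F)(F)F)cc1`

The pair shown is made of two reactions of a single class: from left to right as drawn, a 1,3-silyl shift of an allylsilane each time.

One change separates the two structures: the group on C7 is a methyl group in the methyl member and a 4-methoxyphenyl group in the 4-methoxyphenyl member. On the left-hand side of each reaction stands an allylsilane, with the trifluorosilyl group on C6, a single bond between C6 and C4, and a double bond between C4 and C7. On the right-hand side stands its isomer, with the trifluorosilyl group on C7 and with C6 as a terminal methylene on C4. In both members, Si9-C7 is the new bond and Si9-C6 is gone, while C6-C4 rises to a double bond and C4-C7 drops to a single bond. The varied group sits directly on C7, an atom whose bonds change, on both sides. On the left-hand side, C7 is an alkene carbon carrying that group and one hydrogen. On the right-hand side, C7 is a saturated carbon carrying that group, one hydrogen, silicon and C4. In the 4-methoxyphenyl member, a ring carbon is what is attached to C7. The methoxy group stands para to that ring carbon, further off from the atoms whose bonds change.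

Structures are not part of the comparison: reactants and products are those optimised at B3LYP-D3(BJ)/def2-SVP for both levels; what is compared throughout is the electronic reaction energy in the gas phase; a difference of 1.0 kcal/mol or less is too close to call; above that, the lower reaction energy is the more negative or less positive one; both reaction energies are defined alike: the difference between the reactant and the product, each at its lowest located minimum, with the left-hand side subtracted.

At B3LYP-D3(BJ)/def2-SVP, 3.6 kcal/mol is computed as the reaction energy of the methyl member, 6.0 kcal/mol as that of the 4-methoxyphenyl member, so that the methyl member lies 2.4 kcal/mol lower.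

At ωB97M-V/def2-TZVP the methyl member shows a reaction energy of 3.8 kcal/mol, the 4-methoxyphenyl member one of 5.5 kcal/mol; the methyl member's reaction energy is the lower of the two, by 1.7 kcal/mol.

The difference, the 4-methoxyphenyl member's reaction energy less the methyl member's, is what a formal exchange would cost or give: the 4-methoxyphenyl member's reaction forwards together with the methyl member's backwards.

Putting ωB97M-V/def2-TZVP in place of B3LYP-D3(BJ)/def2-SVP shifts the methyl member's reaction energy by +0.2 kcal/mol and the 4-methoxyphenyl member's by -0.5 kcal/mol; with its sign, the difference is +2.4 kcal/mol before and +1.7 kcal/mol after the change, 0.7 kcal/mol apart.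

The count for this class covers 245 pairs built from 186 reactions: the median sizes are 0.8 kcal/mol for the shift of a reaction energy and 0.6 kcal/mol for the change of a difference; in eight pairs out of ten the change stays at 1.6 kcal/mol or less; for the 137 pairs that can be ranked at B3LYP-D3(BJ)/def2-SVP, the ranking at ωB97M-V/def2-TZVP is the same in 94, reversed in none and too close to call in 43; this pair was itself counted.

In the case of one more pair from this class, estimate the difference at ωB97M-V/def2-TZVP by the one at B3LYP-D3(BJ)/def2-SVP; eight times out of ten the two lie within 1.6 kcal/mol; the lower member stays the lower in 94 of 137 pairs that can be ranked; one reaction energy alone shifts by 0.8 kcal/mol in the median, more than the 0.6 kcal/mol of a difference but short of double; the 1.6 kcal/mol reflects how the differences scatter, not how accurate either level is.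

The rule, applied to this pair, misses by 0.7 kcal/mol, within the 1.6 kcal/mol allowed; the ranking is the same both times: the methyl member lies lower at B3LYP-D3(BJ)/def2-SVP and at ωB97M-V/def2-TZVP.

How often such an estimate holds was counted on some computed cases of the class; for further cases it may hold less often.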